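In `CC(=O)OCC1(COC(C)=O)C[C:7](=[O+:6][O-:3])C1>>CC(=O)OCC1(COC(C)=O)C[C:7]2(C1)[O:6][O:3]2` the bond C7-O3 has to be made, and C7-O6 drops to a single bond. As drawn, from left to right, this step is a closure of a carbonyl oxide to a dioxirane. The reactant `CC(=O)OCC1(COC(C)=O)C[C:7](=[O+:6][O-:3])C1` is built on a four-membered carbocycle. C7 is one atom of this ring, flanked by two ring methylene groups, and it carries no hydrogen. The ring carbon across from C7 is quaternary and bears two acetoxymethyl groups, each a methylene linked through oxygen to an acetyl group. The two groups are identical as drawn, and the two ring methylene groups beside C7 are equivalent in the drawing. Outside the ring, C7 is doubly bonded to O6, and O6 is singly bonded to the terminal oxygen O3. O6 carries a formal positive charge and O3 a formal negative charge, and the molecule is neutral overall. O3 is bonded to O6 alone. In the product `CC(=O)OCC1(COC(C)=O)C[C:7]2(C1)[O:6][O:3]2`, the new C7-O3 bond closes a three-membered ring of C7, O6 and O3. C7 now bears two oxygens and is the spiro atom shared by this ring and the four-membered carbocycle. O6 and O3 each bear two single bonds, and neither carries a formal charge. In this class one molecule passes through the saddle point; its barriers here are measured from the reactant at its lowest located minimum, at B3LYP-D3(BJ)/def2-SVP, gas phase, on that level's own geometries and harmonic frequencies. The zero-point energy is the vibrational energy left at absolute zero; the saddle point's share less the starting point's is added to the electronic barrier. In electronic energy the barrier is 20.9 kcal/mol, with zero-point energy 19.6 kcal/mol: this step's correction comes to -1.3 kcal/mol. Four in five corrections among 32 counted steps of this class fall between -1.4 kcal/mol and -0.7 kcal/mol; the median is -0.9 kcal/mol; the step told here lies inside that range. The electronic barrier of a further step, lowered by 0.9 kcal/mol, estimates the barrier with zero-point energy; the margin, 0.5 kcal/mol, was enough for at least four in five counted steps. 20.9 kcal/mol less 0.9 kcal/mol leaves 20.0 kcal/mol; computed: 19.6 kcal/mol; the gap, 0.4 kcal/mol, lies inside the margin.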